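`C/[CH:5]=[CH:3]/[CH:6]=[CH2:7].N#C[C:4]#[C:1]C#N>>C[C@H:5]1[CH:3]=[CH:6][CH2:7][C:4](C#N)=[C:1]1C#N`

`O=[N+]([O-])/[CH:5]=[CH:3]/[CH:6]=[CH2:7].N#C[C:4]#[C:1]C#N>>N#C[C:4]1=[C:1](C#N)[C@H:5]([N+](=O)[O-])[CH:3]=[CH:6][CH2:7]1`

The two reactions shown share their class: either one, taken from left to right as drawn, is a Diels-Alder reaction with an alkyne as the dienophile.

Same in both reactions: the alkyne, with its triple bond between C4 and C1 and a cyano group on each of these two carbons, and the four-carbon diene chain running C5, C3, C6, C7, with a methylene end at C7. For the methyl member and the nitro member alike, the left-hand side holds two separate molecules, the diene and the alkyne, and the right-hand side holds one molecule with a ring of six carbons: C5, C3, C6, C7, C4, C1. Two bonds form: C7-C4 and C5-C1. C3-C5 drops to a single bond, and so does C7-C6. C6-C3 rises to a double bond. C4-C1, a triple bond on the left, is a double bond on the right. No pair of bonded atoms comes apart.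

The one changed group stands on C5: a methyl group in the methyl member, a nitro group, attached through its nitrogen, in the nitro member. On the left-hand side, that puts the group on a diene end, an atom whose bonds change. On the right-hand side, it is on the same atom, now a ring carbon bonded to C1 and C3 and carrying one hydrogen.

The four reaction energies are electronic energies, computed at B3LYP-D3(BJ)/def2-SVP; in the solvent model no structure is relaxed again: reactants and products stand as optimised in the gas phase; lower means more negative or less positive, and a lower member is named only where the two differ by more than 1.0 kcal/mol; either member's reaction energy is a difference between the separate, relaxed molecules of the two sides: right-hand side less left-hand side.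

The reaction energies in the gas phase are -65.2 kcal/mol (the methyl member) and -61.6 kcal/mol (the nitro member), so that the methyl member lies 3.6 kcal/mol lower.

The methyl member's reaction energy in a conductor-like polarizable continuum model of acetonitrile amounts to -68.2 kcal/mol, the nitro member's to -63.9 kcal/mol; the methyl member's reaction energy is the lower of the two, by 4.3 kcal/mol.

The difference, the nitro member's reaction energy less the methyl member's, is what a formal exchange would cost or give: the nitro member's reaction forwards together with the methyl member's backwards.

On going from the gas phase to the conductor-like model of acetonitrile the reaction energy of the methyl member shifts by -3.0 kcal/mol, the one of the nitro member by -2.3 kcal/mol; the difference reads +3.6 kcal/mol in the gas phase and +4.3 kcal/mol in the conductor-like model of acetonitrile and so changes by 0.7 kcal/mol.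

The count for this class covers 67 pairs built from 89 reactions: this change of medium shifts a reaction energy by 1.1 kcal/mol and the difference within a pair by 0.4 kcal/mol, median sizes; in eight pairs out of ten the difference changes by at most 0.9 kcal/mol; a lower member is named in the gas phase in 53 pairs; in the conductor-like model of acetonitrile that member stays lower in 46, gives way in none, and the call is too close in 7; this pair was itself counted.

Given a further pair from this class, the difference in the gas phase is kept as the estimate in the conductor-like model of acetonitrile, with 0.9 kcal/mol either way covering eight cases out of ten; of the 53 ranked pairs the ranking survives in 46; the 0.4 kcal/mol of a difference compares with 1.1 kcal/mol for a reaction energy on its own: at least double; the accuracy of the continuum model is not what these counts test.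

Carried over unchanged, this pair's difference would be off by 0.7 kcal/mol, within the 0.9 kcal/mol allowed; the methyl member stays the lower member, in the gas phase and in the conductor-like model of acetonitrile.

How often such an estimate holds was counted on some computed cases of the class; for further cases it may hold less often.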